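`O=[c:6]1[o:7][n:2][c:4]([CH2:1]c2cccc(C(F)(F)F)c2)[o:5]1>>O=[C:6]=[O:7].FC(F)(F)c1cccc([CH2:1][N:2]=[C:4]=[O:5])c1`

`CCOC(=O)[CH2:1][c:4]1[n:2][o:7][c:6](=O)[o:5]1>>CCOC(=O)[CH2:1][N:2]=[C:4]=[O:5].O=[C:6]=[O:7]`

Taken from left to right as drawn, the one reaction is a loss of carbon dioxide from a dioxazolone to an isocyanate (the Lossen type) and so is the other.

The single change between the two structures is the group on C1: a 3-(trifluoromethyl)phenyl group in the 3-(trifluoromethyl)phenyl member, an ethoxycarbonyl group in the ethoxycarbonyl member. The left-hand side of each reaction is one molecule built on a five-membered ring. Its ring atoms run C4, N2, O7, C6, O5 and back to C4; C6 carries a carbonyl oxygen outside the ring, and C4 carries the methylene carbon C1. The right-hand side is two molecules. One is carbon dioxide, made up of C6, its carbonyl oxygen and O7. The other is an open chain in which C1 is bonded to N2, N2 to C4 and C4 to O5. One new bond appears on the right-hand side: C1-N2 forms. Three bonds are gone: C1-C4 breaks, N2-O7 breaks and C6-O5 breaks. C4-O5 rises to a double bond, and so does O7-C6. The changed group is bonded directly to C1 on both sides, and C1 is an atom whose bonds change. In the ethoxycarbonyl member the ester's carbonyl carbon is the atom bonded to C1. In the 3-(trifluoromethyl)phenyl member that atom is a carbon of the benzene ring, and the trifluoromethyl group stands meta to it.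

One definition serves both members: right-hand side less left-hand side, taken between the separate, relaxed molecules of the two sides; reactants and products keep their gas-phase structures, and the solvent model is applied to these in a single-point calculation; what is compared throughout is the electronic reaction energy at B3LYP-D3(BJ)/def2-SVP; a difference of 1.0 kcal/mol or less is too close to call; above that, the lower reaction energy is the more negative or less positive one. In the gas phase, -38.7 kcal/mol is computed as the reaction energy of the 3-(trifluoromethyl)phenyl member, -40.8 kcal/mol as that of the ethoxycarbonyl member: a difference of 2.1 kcal/mol, and the ethoxycarbonyl member lies lower. Taken in a conductor-like polarizable continuum model of toluene, the reaction energy is -37.9 kcal/mol in the 3-(trifluoromethyl)phenyl member's case and -40.2 kcal/mol in the ethoxycarbonyl member's: a difference of 2.3 kcal/mol, and the ethoxycarbonyl member lies lower. The difference, the ethoxycarbonyl member's reaction energy less the 3-(trifluoromethyl)phenyl member's, is what a formal exchange would cost or give: the ethoxycarbonyl member's reaction forwards together with the 3-(trifluoromethyl)phenyl member's backwards. As the medium changes, the 3-(trifluoromethyl)phenyl member's reaction energy shifts by +0.8 kcal/mol, the ethoxycarbonyl member's by +0.6 kcal/mol; that takes the difference from -2.1 kcal/mol to -2.3 kcal/mol: a change of 0.2 kcal/mol. Within the class (269 counted pairs from 190 reactions), 0.1 kcal/mol is the median size of a difference's change, 0.6 kcal/mol that of a reaction energy's shift; in eight pairs out of ten the change is 0.3 kcal/mol or less; a lower member can be named in the gas phase in 104 pairs: in the conductor-like model of toluene the same member is lower in 100, the other in none, and the call is too close in 4; that count includes this pair. Looking ahead to the next pair of this class, take the difference in the conductor-like model of toluene to be its value in the gas phase: within 0.3 kcal/mol of that value eight times out of ten; of the 104 ranked pairs the ranking survives in 100; the 0.1 kcal/mol of a difference compares with 0.6 kcal/mol for a reaction energy on its own: at least double; agreement between the two settings is counted; the accuracy of the continuum model is a separate matter. This pair's own difference changes by 0.2 kcal/mol between the two settings, within the rule's 0.3 kcal/mol; the ranking is the same both times: the ethoxycarbonyl member lies lower in the gas phase and in the conductor-like model of toluene.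

How often such an estimate holds was counted on some computed cases of the class; for further cases it may hold less often.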